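At the reactant end of the path stands an open-chain cation, `C[O:3]/[C:7]([C:8](=[OH+])[CH:6]=[CH2:9])=[CH:5]\c1ccccc1`, whose only ring is the phenyl group. In the middle of the chain sits C8, which bears a protonated carbonyl oxygen and links two carbon-carbon double bonds. On one side lies C6, doubly bonded to the terminal methylene carbon C9. On the other side lies C7, which carries the methoxy oxygen O3 and is doubly bonded to C5; C5 bears the phenyl group and one hydrogen. The formal positive charge is drawn on the oxygen at C8. The step as drawn is `C[O:3]/[C:7]([C:8](=[OH+])[CH:6]=[CH2:9])=[CH:5]\c1ccccc1>>C[O:3][C:7]1=[C:8](O)[CH+:6][CH2:9][C@@H:5]1c1ccccc1`. As drawn, from left to right, this step is a Nazarov cyclisation. The product as drawn carries a five-membered ring beside the phenyl group. Its ring atoms are C5, C6, C7, C8 and C9. One bond forms: C9-C5, which joins the two outer carbons of the chain and closes the ring. C9-C6 drops to a single bond, and C7-C5 drops to a single bond in the same step. The ring as drawn keeps one carbon-carbon double bond, which joins the atoms bearing O3 and the hydroxyl group. The formal positive charge is now drawn on C6. O3 stays on C7, and the phenyl group stays on C5. The path has a single stage. What follows is electronic energy at B3LYP-D3(BJ)/def2-SVP in the gas phase wherever nothing else is named, with each barrier counted from the minimum at the reactant end of the path. Charges are IAO charges and bond orders are Wiberg bond orders in the IAO basis. The atoms to watch are C9 and C5, the two carbons of the new bond. 1% into the stretch of the path in which the bonds change, the electronic energy at B3LYP-D3(BJ)/def2-SVP in the gas phase stands at 5.6 kcal/mol above the minimum at the reactant end of the path; C9-C5 is 2.75 Å long (bond order 0.08). How high is the barrier on the way to the ring? The calculation finds a barrier in electronic energy above the minimum at the reactant end of the path at B3LYP-D3(BJ)/def2-SVP in the gas phase that comes to 11.9 kcal/mol. Beside it stands a barrier in electronic energy above the minimum at the reactant end of the path at ωB97M-V/def2-TZVP//B3LYP-D3(BJ)/def2-SVP in the gas phase that comes to 10.7 kcal/mol. Where does the transition state lie? The transition state comes at 45% of the stretch of the path in which the bonds change. How far has the bond change come at that saddle point? Judged by how far the bond change has come at the transition state, 35% (under 40% early, over 60% late), the transition state is early; the per cent of the stretch says where it lies on the way, which is another measure. What do C9 and C5 show at the midpoint of the stretch? 50% into the stretch of the path in which the bonds change, the electronic energy at B3LYP-D3(BJ)/def2-SVP in the gas phase stands at 11.7 kcal/mol above the minimum at the reactant end of the path; C9-C5 is 2.16 Å long (bond order 0.43). The point at 50% of that stretch is not the path's end: its energy stands 25.8 kcal/mol above the minimum at the product end of the path. The step comes out with a reaction energy in electronic energy between the minima at the two ends of the path at B3LYP-D3(BJ)/def2-SVP in the gas phase that comes to -14.1 kcal/mol.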